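Which groups sit on or next to the reacting atoms of `COC(=O)[C:2]1=[C:8](OC)[CH2:1][C:4](=O)[O:5][CH2:3]1>>COC(=O)[C:2]([C:8](OC)=[CH2:1])=[CH2:3].O=[C:4]=[O:5]`? The ester group stands on C2 and the methoxy group on C8, and a double bond joins these two carbons. C1 is a methylene carbon between C8 and the carbonyl carbon C4. C3 is a methylene carbon between C2 and the ring oxygen O5. The reactant holds a six-membered ring, and C4 and O5 are neighbours in it. On the right stand the diene `C=C(OC)C(=C)C(=O)OC` and carbon dioxide `O=C=O`.

As drawn, from left to right, this step is a retro-hetero-Diels-Alder loss of carbon dioxide from a 3,6-dihydro-2-pyranone to a diene.

What must change? The ring loses two bonds: C1-C4 breaks and C3-O5 breaks. C1-C8 rises to a double bond, C2-C3 rises to a double bond, C8-C2 drops to a single bond and O5-C4 rises to a double bond. C4 and O5 leave as part of the carbon dioxide, and the ester and methoxy groups stay on the diene.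

What should one look for, going by the structures alone? The forecaster reasoned that electrons would shift around the ring in a cycle, so one transition state should suffice. It pictured a single continuous descent to the products past that transition state.

Which of the two breaking bonds should go ahead? The forecaster argued that the two would differ in character, so that one should run ahead of the other. It expected C3-O5 to lead. It reasoned that this polar bond would stretch with O5 keeping its electron density as an incipient carboxylate. Positive character on C3 should be relayed through C2 into C8, where the methoxy oxygen could donate its lone pair. The forecaster thought the ester group on C2 would do little harm on the central atom of that allyl fragment. Stretching C1-C4 at the outset would put carbanion-like density on C1, and the forecaster judged that unfavorable. The acyl fragment should gain nothing until O5 was also free.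

Where should the transition state stand, and how high? The forecaster pictured a central transition state, with C3-O5 largely broken and C1-C4 only moderately stretched. It reasoned that the conjugation gained in the diene would only partly offset the two bonds lost.

Now the path itself, from the reactant end on. Barriers are counted from the minimum at the reactant end of the path; unless something else is named they are given in electronic energy, in the gas phase, at B3LYP-D3(BJ)/def2-SVP. The bond orders are of Wiberg's kind, in the IAO basis.

What do C1-C4 and C3-O5 look like on the way up? 27% into the stretch of the path in which the bonds change, the electronic energy at B3LYP-D3(BJ)/def2-SVP in the gas phase stands at 26.9 kcal/mol above the minimum at the reactant end of the path; C1-C4 is 1.58 Å long (bond order 0.86), C3-O5 is 1.94 Å long (0.57).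

Where does the transition state lie? The transition state lies at 51% of the stretch of the path in which the bonds change. The blind forecast that the transition state would be central holds: judged by how far the bond changes have come, the transition state is central.

How high is this saddle point? The climb to it comes out as a barrier of 32.8 kcal/mol in electronic energy above the minimum at the reactant end of the path at B3LYP-D3(BJ)/def2-SVP in the gas phase. Right beside it stands a barrier of 36.4 kcal/mol in electronic energy above the minimum at the reactant end of the path at ωB97M-V/def2-TZVP//B3LYP-D3(BJ)/def2-SVP in the gas phase. On the height, the blind forecast of 35.0 kcal/mol for the barrier in electronic energy above the minimum at the reactant end of the path at B3LYP-D3(BJ)/def2-SVP in the gas phase came out 2.2 kcal/mol too high.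

Do the two breaking bonds change together or one after the other? C3-O5 is half changed at 35% of the stretch of the path in which the bonds change, and C1-C4 is half changed at 64% of that stretch. At the transition state, C1-C4 is less advanced than C3-O5. As for the sequence, the blind forecast that C3-O5 would change before C1-C4 along the path holds: along the path C1-C4 lags behind C3-O5.

How many stages does the path have? The forecast that the path would run in one stage holds: the path runs in one stage.

What remains of C1-C4 and C3-O5 past the saddle point? 98% into the stretch of the path in which the bonds change, the electronic energy at B3LYP-D3(BJ)/def2-SVP in the gas phase stands at 15.8 kcal/mol above the minimum at the reactant end of the path; C1-C4 is 2.37 Å long (bond order 0.09), C3-O5 is 2.60 Å long (0.02). The point at 98% of that stretch is not the path's end: its energy stands 16.9 kcal/mol above the minimum at the product end of the path. The step has a reaction energy of -1.1 kcal/mol in electronic energy between the minima at the two ends of the path at B3LYP-D3(BJ)/def2-SVP in the gas phase.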